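`C[CH2:7]CC(O)(O)[C:6](N)=[O:8]`

Let us start with the ring in which the bonds change: C7, C6, O8 and H7, four atoms that close on one another at the saddle point. We draw the reactant, `CCCC(O)(O)C(N)=O`, and then the same chain with its labels, `C[CH2:7]CC(O)(O)[C:6](N)=[O:8]`. C6 is the amide carbon, O8 its carbonyl oxygen. Next to C6 stands the carbon that bears two hydroxyl groups, then a methylene group, then C7, which carries H7 and the terminal methyl group.

What must happen to reach `C[CH:7]1CC(O)(O)[C:6]1(N)[OH:8]`? C7-C6 forms. O8-H7 forms as well. C7-H7 breaks. C6-O8 drops to a single bond. The carbonyl oxygen ends as a hydroxyl group on C6, beside the amino group. The new carbon-carbon bond joins C7 to the amide end of the chain, so the product holds a carbocycle of four carbons: C7, the methylene carbon, the diol carbon and C6.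

All of this is one step with one saddle point. The saddle point and the minima on both sides of it were optimised at B3LYP-D3(BJ)/def2-SVP; each other level we look at is a single point on those geometries.

Now we ask our questions. How high is the climb from the open chain to that saddle point? What does each of the other levels say about the same climb? And by how much does each of them differ from the geometry's own level?

Before any number goes on the board, we fix our convention: what follows is electronic energy at B3LYP-D3(BJ)/def2-SVP in the gas phase wherever nothing else is named, with each barrier counted from the minimum at the reactant end of the path.

For the climb at the geometry's own level, the calculation gives an 86.7 kcal/mol barrier in electronic energy above the minimum at the reactant end of the path at B3LYP-D3(BJ)/def2-SVP in the gas phase. Leaving the dispersion correction off, we get an 87.6 kcal/mol barrier in electronic energy above the minimum at the reactant end of the path at B3LYP/def2-SVP//B3LYP-D3(BJ)/def2-SVP in the gas phase. Next on our board comes an 88.6 kcal/mol barrier in electronic energy above the minimum at the reactant end of the path at M06-2X/def2-TZVP//B3LYP-D3(BJ)/def2-SVP in the gas phase. The last level in our row returns an 87.7 kcal/mol barrier in electronic energy above the minimum at the reactant end of the path at ωB97M-V/def2-TZVP//B3LYP-D3(BJ)/def2-SVP in the gas phase.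

The reaction energies get their own corner of the board. From the open chain to the ring compound we find a reaction energy in electronic energy between the minima at the two ends of the path at B3LYP-D3(BJ)/def2-SVP in the gas phase that comes to 33.8 kcal/mol. The second level yields a reaction energy in electronic energy between the minima at the two ends of the path at B3LYP/def2-SVP//B3LYP-D3(BJ)/def2-SVP in the gas phase that comes to 35.0 kcal/mol. The third has a reaction energy in electronic energy between the minima at the two ends of the path at M06-2X/def2-TZVP//B3LYP-D3(BJ)/def2-SVP in the gas phase that comes to 29.9 kcal/mol. For the fourth we write down a reaction energy in electronic energy between the minima at the two ends of the path at ωB97M-V/def2-TZVP//B3LYP-D3(BJ)/def2-SVP in the gas phase that comes to 29.4 kcal/mol.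

Now the shifts of the barrier, in the same order of levels. Going from B3LYP-D3(BJ)/def2-SVP to B3LYP/def2-SVP//B3LYP-D3(BJ)/def2-SVP, in electronic energy in the gas phase, moves the barrier, counted from the minimum at the reactant end of the path, by 0.8 kcal/mol, which counts as about the same. Going from B3LYP-D3(BJ)/def2-SVP to M06-2X/def2-TZVP//B3LYP-D3(BJ)/def2-SVP, in electronic energy in the gas phase, raises the barrier, counted from the minimum at the reactant end of the path, by 1.8 kcal/mol. Going from B3LYP-D3(BJ)/def2-SVP to ωB97M-V/def2-TZVP//B3LYP-D3(BJ)/def2-SVP, in electronic energy in the gas phase, moves the barrier, counted from the minimum at the reactant end of the path, by 0.9 kcal/mol, which counts as about the same.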